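How high is the barrier of this step, and how close does a forecast from the structures alone come?

Start with what the forecaster could see and what it could not. It had the structures, the bonds that change and the question asked; it had no number from any calculation. So let us look at what it looked at, slowly. The step as drawn is `O=[N+]([O-])c1cccc(/[CH:2]=[CH:5]\[CH2:7][O:9][CH:6]=[CH2:4])c1>>O=[N+]([O-])c1cccc([C@@H:2]([CH2:4][CH:6]=[O:9])[CH:5]=[CH2:7])c1`.

As drawn, from left to right, this step is a Claisen-type [3,3]-sigmatropic rearrangement of an allyl vinyl or allyl aryl ether, sulfide or amine.

Read the left side atom by atom. A nitro group and a side chain stand meta to each other on a benzene ring. The chain starts at C2, which is doubly bonded to C5, and the double bond is drawn cis. C5 carries the methylene carbon C7, C7 is bonded to O9, and O9 carries the vinyl unit of C6 and C4. Now read the right side. C2 is a stereocentre bearing the ring, C4 and C5. C5 and C7 make a terminal vinyl group, and C6 with O9 makes an aldehyde group at the end of the other arm. Comparing the two drawings, C4-C2 forms and O9-C7 breaks. In the same step C6-O9 rises to a double bond, C7-C5 rises to a double bond, C4-C6 drops to a single bond and C5-C2 drops to a single bond. The reacting atoms O9, C7, C5, C2, C4 and C6 form a ring of six atoms. At the saddle point those six lie roughly as in the boat form of cyclohexane.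

What would somebody reason from this? The forecaster reasoned that the aryl ring on C2 would lose its conjugation with the double bond as C2 became tetrahedral, and it expected that loss to raise the barrier somewhat. The forecaster expected the boat to pay an eclipsing and poor-overlap penalty. The forecaster reasoned that the aryl ring could stabilise partial radical or cationic character at C2 in a dissociative transition state. That character was expected to pull the breaking and forming bonds toward longer values. The forecaster judged the effect of the nitro group to be small because it would act mostly through induction. The forecaster guessed one free-energy barrier for the boat path and one distance each for C4-C2 and O9-C7. The forecaster concluded that the transition state would sit roughly midway between reactant and product.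

Now we can turn to the calculation, one item at a time. For everything that comes next, the level is ωB97M-V/def2-TZVP//B3LYP-D3(BJ)/def2-SVP in the gas phase, the energies are given in free energy (low modes after Grimme, 1 M) and a barrier is counted from the reactant at its lowest located minimum, unless something else is named. The path has a single stage. The calculation gives a 39.4 kcal/mol barrier above the reactant at its lowest located minimum, in free energy (low modes after Grimme, 1 M) at ωB97M-V/def2-TZVP//B3LYP-D3(BJ)/def2-SVP in the gas phase. The blind forecast of 31.0 kcal/mol for the barrier in free energy (low modes after Grimme, 1 M) above the reactant at its lowest located minimum at ωB97M-V/def2-TZVP//B3LYP-D3(BJ)/def2-SVP in the gas phase proved 8.4 kcal/mol too low. The step as a whole comes with a reaction energy of -17.2 kcal/mol between the reactant and the product, each at its lowest located minimum, in free energy (low modes after Grimme, 1 M) at ωB97M-V/def2-TZVP//B3LYP-D3(BJ)/def2-SVP in the gas phase.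

Next, the geometry. The new bond has a C4-C2 distance of 1.54 Å at the product end of the path. The optimised saddle point shows a C4-C2 distance of 2.48 Å at the transition state. The forecast of 2.30 Å for C4-C2 proved 0.18 Å too short. The ether link opens the path with an O9-C7 distance of 1.42 Å at the reactant end of the path, and the saddle point shows an O9-C7 distance of 2.02 Å at the transition state. The forecast of 1.95 Å for O9-C7 proved 0.07 Å too short, which counts as a hit.

Distances are one way of looking at a saddle point, and electron counts are another. Here by bond order is meant the Wiberg bond order in the IAO basis, by charge the IAO charge, at B3LYP-D3(BJ)/def2-SVP. The two bonds in question carry a bond order of 0.27 for C4-C2 at the transition state and a bond order of 0.35 for O9-C7. The atoms C4, C6 and O9 hold a bond order of 1.50 for C4-C6 and a bond order of 1.44 for C6-O9. The atoms C2, C5 and C7 hold a bond order of 1.45 for C5-C2 and a bond order of 1.46 for C7-C5. On the ends of the breaking bond, the path opens with a charge of -0.33 e on O9 at the reactant end of the path, and the saddle point has a charge of -0.42 e on O9 at the transition state. Beside those stand a charge of -0.05 e on C7 at the reactant end of the path and a charge of -0.14 e on C7 at the transition state.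

How far have the two bonds come? C4-C2 has covered 28% of the way to its product bond order, and O9-C7 has covered 63% of the way to its product bond order. O9-C7 is further along than C4-C2 at the transition state. The two forming and breaking bonds have made 45% of their change in bond order on average at the transition state. The blind forecast that the transition state would be central holds: the transition state is central.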